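What is the barrier of the step `O=[N+]([O-])c1cccc([N:6]=[N+:8]=[N-:1])c1.CO[C:3]#[CH:2]>>CO[c:3]1[n:6](-c2cccc([N+](=O)[O-])c2)[n:8][n:1][cH:2]1`, and how far does that number differ from one level of theory to the next?

Two bonds have to form, N6-C3 and N1-C2, and the drawing shows none that has to break outright. N6 is the azide nitrogen that carries the aryl ring, and N1 is the terminal nitrogen at the other end of the chain through N8. C3 is the alkyne carbon that carries the methoxy group, and C2 is the alkyne carbon that carries hydrogen. The new ring as drawn holds C3, N6, N8, N1 and C2, five atoms, with the aryl ring and the methoxy group on neighbouring ring atoms. The step drawn here, read from left to right, is a 1,3-dipolar cycloaddition of an azide to an alkyne.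

The saddle point and the minima on both sides were optimised at B3LYP-D3(BJ)/def2-SVP, and every other level here is a single point on those geometries. At the saddle point the reacting atoms form a ring of five atoms. How high does that saddle point stand at the level of its own geometry? What barrier does each single point assign to it, and how far does that barrier stand from the first number?

The setting, unless another is named: electronic energy, B3LYP-D3(BJ)/def2-SVP, the gas phase, with a barrier measured from the separated molecules. For the optimised saddle point the calculation gives a barrier of 10.9 kcal/mol in electronic energy above the separated molecules at B3LYP-D3(BJ)/def2-SVP in the gas phase. The first single point brings a barrier of 15.1 kcal/mol in electronic energy above the separated molecules at B3LYP/6-31G(d)//B3LYP-D3(BJ)/def2-SVP in the gas phase. The next two single points share one functional and differ in basis set. One of them yields a barrier of 17.5 kcal/mol in electronic energy above the separated molecules at M06-2X/6-311+G(d,p)//B3LYP-D3(BJ)/def2-SVP in the gas phase. The other comes to a barrier of 20.2 kcal/mol in electronic energy above the separated molecules at M06-2X/def2-TZVP//B3LYP-D3(BJ)/def2-SVP in the gas phase. The remaining single point yields a barrier of 15.2 kcal/mol in electronic energy above the separated molecules at ωB97X-D/def2-SVP//B3LYP-D3(BJ)/def2-SVP in the gas phase.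

Now the reaction energies. The optimised minima come to a reaction energy of -77.9 kcal/mol in electronic energy between the separate, relaxed molecules of the two sides at B3LYP-D3(BJ)/def2-SVP in the gas phase. The first single point on those minima brings a reaction energy of -74.1 kcal/mol in electronic energy between the separate, relaxed molecules of the two sides at B3LYP/6-31G(d)//B3LYP-D3(BJ)/def2-SVP in the gas phase. The pair that shares one functional yields a reaction energy of -76.6 kcal/mol in electronic energy between the separate, relaxed molecules of the two sides at M06-2X/6-311+G(d,p)//B3LYP-D3(BJ)/def2-SVP in the gas phase and a reaction energy of -73.9 kcal/mol in electronic energy between the separate, relaxed molecules of the two sides at M06-2X/def2-TZVP//B3LYP-D3(BJ)/def2-SVP in the gas phase. The remaining single point comes to a reaction energy of -84.4 kcal/mol in electronic energy between the separate, relaxed molecules of the two sides at ωB97X-D/def2-SVP//B3LYP-D3(BJ)/def2-SVP in the gas phase.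

How far does each barrier stand from the number of the geometry's own level? Taking the single points in the same order, in electronic energy in the gas phase, the change from B3LYP-D3(BJ)/def2-SVP to B3LYP/6-31G(d)//B3LYP-D3(BJ)/def2-SVP raises the barrier, counted from the separated molecules, by 4.2 kcal/mol. For the first of the pair, in electronic energy in the gas phase, the change from B3LYP-D3(BJ)/def2-SVP to M06-2X/6-311+G(d,p)//B3LYP-D3(BJ)/def2-SVP raises the barrier, counted from the separated molecules, by 6.6 kcal/mol. For the second of the pair, in electronic energy in the gas phase, the change from B3LYP-D3(BJ)/def2-SVP to M06-2X/def2-TZVP//B3LYP-D3(BJ)/def2-SVP raises the barrier, counted from the separated molecules, by 9.3 kcal/mol. For the remaining single point, in electronic energy in the gas phase, the change from B3LYP-D3(BJ)/def2-SVP to ωB97X-D/def2-SVP//B3LYP-D3(BJ)/def2-SVP raises the barrier, counted from the separated molecules, by 4.3 kcal/mol.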